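Student: Which atoms join in this step, and what becomes of the bonds around them?

Tutor: Look at the groups on the reacting atoms in `C/[N:4]=[C:2](\C)[CH-:3][N+:6]#[C:5]c1cccc([N+](=O)[O-])c1>>C[n:4]1[c:2](C)[cH:3][n:6][c:5]1-c1cccc([N+](=O)[O-])c1`. The step drawn here, read from left to right, is a ring closure of a C-imidoyl nitrile ylide to an imidazole.

On the left, N4 carries a methyl group and is double-bonded to C2, which carries a methyl group of its own. C3, next to C2, carries one hydrogen and the negative formal charge. N6 is bonded to C3, carries the positive formal charge and is triple-bonded to C5. C5 carries a phenyl ring with a nitro group meta to C5. The reactant is an open chain, with N4 at one end of the reacting stretch and C5 at the other.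

The product is a five-membered ring of three carbons and two nitrogens, with the nitrophenyl group and the two methyl groups as its substituents. The product side has one new bond: C5-N4 forms, and no bond breaks. C5, which has two neighbours on the left, has three on the right: N4, N6 and the phenyl ring. In a Kekulé drawing of the product, C2-N4 drops to a single bond and C3-C2 rises to a double bond. C5-N6, triple on the left, is a double bond on the right. N6 ends up with C3 and C5 as its two neighbours. The formal charges on C3 and N6 are gone, and the ring atoms of the product carry none.

Each reaction energy is taken between the reactant and the product, each at its lowest located minimum; electronic energies in the gas phase are used throughout; the two levels differ in how the energy is computed, not in the structures: the geometries are those of B3LYP-D3(BJ)/def2-SVP. For this step the calculation gives a reaction energy of -62.1 kcal/mol at B3LYP-D3(BJ)/def2-SVP and of -68.3 kcal/mol at ωB97M-V/def2-TZVP; the shift is -6.2 kcal/mol. In this class, with 43 steps counted, the median shift is -6.6 kcal/mol, with eight of ten between -7.4 kcal/mol and -6.0 kcal/mol; this step is among those counted and lies inside that span. For a further step of this class, the estimate of the reaction energy at ωB97M-V/def2-TZVP is the value at B3LYP-D3(BJ)/def2-SVP less 6.6 kcal/mol, with a margin of 0.8 kcal/mol, as far as that span reaches from the median; the margin is on the shift between the two levels alone, not on how accurate either level is. Applied to this step, the rule turns -62.1 kcal/mol into -68.7 kcal/mol (less 6.6 kcal/mol), where ωB97M-V/def2-TZVP gives -68.3 kcal/mol, 0.4 kcal/mol away, inside the margin.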